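Start with the ring in which the bonds change, and read it off the reaction as drawn: `Cl[C:4]([CH:2]=[CH2:7])=[CH2:1].O=C1C[C:6](=[CH2:9])C(=O)O1>>O=C1C[C@:6]2(C(=O)O1)[CH2:1][C:4](Cl)=[CH:2][CH2:7][CH2:9]2`. At the saddle point the reacting atoms form a ring of six atoms, C1, C4, C2, C7, C9 and C6, and its shape is exo. How do you find those six atoms in the structures? On the left stands `[CH2:7]=[CH:2][C:4](=[CH2:1])Cl`, a chain of four carbons, C1, C4, C2 and C7, with chlorine on C4 and a methylene end at C1 and at C7. Beside it stands `[CH2:9]=[C:6]1CC(=O)OC1=O`, a five-membered ring holding two carbonyl groups and a ring oxygen; its ring carbon C6 carries the methylene C9 through a double bond.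

Now go through the two sides atom by atom. C7-C9 forms, and C1-C6 forms, which closes a new six-membered carbon ring containing C6 in `O=C1C[C@:6]2([CH2:9][CH2:7][CH:2]=[C:4](Cl)[CH2:1]2)C(=O)O1`. C2-C4 rises to a double bond. C7-C2 drops to a single bond, C4-C1 drops to a single bond, and C9-C6 drops to a single bond. As drawn, from left to right, this step is a Diels-Alder reaction.

Where do the geometries come from? The saddle point and the minima on both sides were optimised at B3LYP-D3(BJ)/def2-SVP, in the gas phase. Every other level you meet today is a single point on those geometries. That leaves you with two open questions. How high is the barrier of this step, and how far does the number differ from level to level? Barriers are counted from the separated molecules; unless something else is named they are given in electronic energy, in the gas phase, at B3LYP-D3(BJ)/def2-SVP.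

Take the geometry's own level. The calculation gives a barrier of 9.6 kcal/mol in electronic energy above the separated molecules at B3LYP-D3(BJ)/def2-SVP in the gas phase. Beside it stands a reaction energy of -46.9 kcal/mol in electronic energy between the separate, relaxed molecules of the two sides at B3LYP-D3(BJ)/def2-SVP in the gas phase.

Now hold the functional fixed and go from one basis set to another. What do you get with the next basis set? Here the barrier entry is a barrier of 9.2 kcal/mol in electronic energy above the separated molecules at B3LYP-D3(BJ)/6-31G(d)//B3LYP-D3(BJ)/def2-SVP in the gas phase. For the reaction you read a reaction energy of -47.1 kcal/mol in electronic energy between the separate, relaxed molecules of the two sides at B3LYP-D3(BJ)/6-31G(d)//B3LYP-D3(BJ)/def2-SVP in the gas phase. Set against B3LYP-D3(BJ)/def2-SVP, B3LYP-D3(BJ)/6-31G(d)//B3LYP-D3(BJ)/def2-SVP moves the barrier, counted from the separated molecules, by 0.4 kcal/mol, which counts as about the same, both in electronic energy in the gas phase.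

And with the third basis set? You now have a barrier of 13.4 kcal/mol in electronic energy above the separated molecules at B3LYP-D3(BJ)/def2-TZVP//B3LYP-D3(BJ)/def2-SVP in the gas phase. The reaction comes with a reaction energy of -39.6 kcal/mol in electronic energy between the separate, relaxed molecules of the two sides at B3LYP-D3(BJ)/def2-TZVP//B3LYP-D3(BJ)/def2-SVP in the gas phase. Set against B3LYP-D3(BJ)/def2-SVP, B3LYP-D3(BJ)/def2-TZVP//B3LYP-D3(BJ)/def2-SVP raises the barrier, counted from the separated molecules, by 3.8 kcal/mol, both in electronic energy in the gas phase.

One level remains: keep that last basis set and change the functional. What stands there? You find a barrier of 16.1 kcal/mol in electronic energy above the separated molecules at M06-2X/def2-TZVP//B3LYP-D3(BJ)/def2-SVP in the gas phase. The reaction has a reaction energy of -46.2 kcal/mol in electronic energy between the separate, relaxed molecules of the two sides at M06-2X/def2-TZVP//B3LYP-D3(BJ)/def2-SVP in the gas phase. Set against B3LYP-D3(BJ)/def2-SVP, M06-2X/def2-TZVP//B3LYP-D3(BJ)/def2-SVP raises the barrier, counted from the separated molecules, by 6.5 kcal/mol, both in electronic energy in the gas phase.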